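Start with what hangs on the reacting atoms in `O=[c:3]1[o:4][n:6][c:8](-[c:9]2cccc(-c3cc(F)cc(F)c3)c2)[o:7]1>>O=[C:3]=[O:4].Fc1cc(F)cc(-c2ccc[c:9]([N:6]=[C:8]=[O:7])c2)c1`. C8 carries the whole aryl group through C9, and C3 carries a carbonyl oxygen outside the ring, the one unlabelled oxygen in the drawing. N6 has no substituent of its own: its two neighbours are O4 and C8. O4 sits between C3 and N6, O7 sits between C3 and C8, and neither oxygen has anything else attached. C9 belongs to a benzene ring, and both ring positions beside it carry hydrogen. The substituent on that ring stands meta to C9: a second phenyl ring, which bears two fluorines, each meta to the bond between the two rings. Those fluorines sit on the outer ring, away from the labelled atoms.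

As drawn, from left to right, this step is a loss of carbon dioxide from a dioxazolone to an isocyanate (the Lossen type).

The heterocycle has five ring atoms: C3, O4, N6, C8 and O7. Going through the drawing, one bond forms and three bonds break. C9-C8 breaks and C9-N6 forms: the aryl group leaves carbon C8 and ends up on nitrogen N6. N6-O4 breaks, which opens the ring on one side of O4. C3-O7 breaks, which cuts C3 and O4 away from the remaining ring atoms. O4-C3 rises to a double bond, and that fragment leaves as carbon dioxide, `O=[C:3]=[O:4]`, with C3 between O4 and the unlabelled oxygen. C8-O7 also rises to a double bond. N6 and C8 stay bonded, and that link is drawn double on both sides of the arrow. The other product is `[O:7]=[C:8]=[N:6][c:9]1cccc(-c2cc(F)cc(F)c2)c1`, where the atoms run in the order C9, N6, C8, O7. The outer phenyl ring and its two fluorines come through unchanged, still attached meta to C9. Every ring atom of the starting material ends up in one of the two products: C3 and O4 in carbon dioxide; N6, C8 and O7 in the isocyanate group, which now stands on C9. One molecule goes in and two come out.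

A bond's progress is the share made of its change in Wiberg bond order from end to end of the path; the energies, electronic, in the gas phase, at B3LYP-D3(BJ)/def2-SVP, count from the minimum at the reactant end of the path. 42.3 kcal/mol up to the saddle point, -46.1 kcal/mol from end to end of the path. The saddle point has C9-N6 at 2.15 Å (bond order 0.17), C9-C8 at 1.53 Å (bond order 0.85), N6-O4 at 1.93 Å (bond order 0.35) and C3-O7 at 2.14 Å (bond order 0.20). 45%: so far, on the mean, the four forming and breaking bonds have come at the saddle point; over 65 steps of the class, computed alike, the median is 45%, and the middle eight tenths run from 44% to 46%: this step lies at that median. Of these steps the half with a reaction energy of -46.0 kcal/mol or under has its saddle points at a median of 45%, the other half at 46%: in this class the two halves do not part clearly; this step is of the more downhill half. Three classes computed alike, in the order of their median reaction energies, each with that median and with the median of how far the bonds have come at its saddle points: this step's class, 65 steps: -46.0 kcal/mol, 45%; a 1,3-dipolar cycloaddition of an azide to an alkene, 434 steps: -21.0 kcal/mol, 35%; a 1,3-shift of a silyl group from nitrogen to oxygen, 46 steps: +9.2 kcal/mol, 51%.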